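We begin at the board with what sits around the reacting atoms in `CO[C:10]1=[CH:8][C@@H:6]2[C:2](=O)[O:11][C@H:9]1[C:4](C)=[CH:1]2`. C9 carries the ring oxygen O11 and stands next to C10, which bears the methoxy group, and next to C4, which bears the methyl group. C6 carries the lactone carbonyl carbon C2. C2 and O11 are joined to each other, so a two-atom bridge spans C6 and C9 across a six-membered carbocycle.

On the board, the full step is `CO[C:10]1=[CH:8][C@@H:6]2[C:2](=O)[O:11][C@H:9]1[C:4](C)=[CH:1]2>>CO[c:10]1[cH:8][cH:6][cH:1][c:4](C)[cH:9]1.O=[C:2]=[O:11]`. We see that C6-C2 and C9-O11 are the two bonds that break. The bridge leaves as carbon dioxide, and the six-membered ring remains as the benzene ring of `COc1cccc(C)c1`.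

As drawn, from left to right, this step is a retro-Diels-Alder loss of carbon dioxide from the bicyclic adduct of a 2-pyrone and an alkyne.

What would someone holding only these structures say? The forecaster expected the step to release energy. It reasoned that opening the bridged bicycle, forming the benzene ring and releasing carbon dioxide would each add to the driving force. The forecaster reasoned that the forming benzene ring would also lower the transition state. It thought that the methoxy group on C10 would assist by donating electron density into the fragmenting framework.

Now we need a scale for the energies. The level is ωB97M-V/def2-TZVP//B3LYP-D3(BJ)/def2-SVP in the gas phase and the energies are given in electronic energy, unless something else is named; a barrier is counted from the reactant at its lowest located minimum.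

How high is the climb? The calculation finds a 22.3 kcal/mol barrier in electronic energy above the reactant at its lowest located minimum at ωB97M-V/def2-TZVP//B3LYP-D3(BJ)/def2-SVP in the gas phase. The blind forecast of 24.0 kcal/mol for the barrier in electronic energy above the reactant at its lowest located minimum at ωB97M-V/def2-TZVP//B3LYP-D3(BJ)/def2-SVP in the gas phase lies 1.7 kcal/mol over the calculated value and counts as a hit.

We stay on the same saddle point and walk through the kinds of energy. Our next stop is a 20.4 kcal/mol barrier in electronic energy with zero-point energy above the reactant at its lowest located minimum at ωB97M-V/def2-TZVP//B3LYP-D3(BJ)/def2-SVP in the gas phase. Then comes a 20.6 kcal/mol barrier in enthalpy above the reactant at its lowest located minimum at ωB97M-V/def2-TZVP//B3LYP-D3(BJ)/def2-SVP in the gas phase.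

The free energy of activation is the difference in free energy between the transition state and the reactant, the quantity that enters a rate. Its first value on our list is a 20.2 kcal/mol barrier in free energy (harmonic, 1 atm) above the reactant at its lowest located minimum at ωB97M-V/def2-TZVP//B3LYP-D3(BJ)/def2-SVP in the gas phase. Treating the soft vibrations differently, we write a 20.2 kcal/mol barrier in free energy (low modes after Grimme, 1 atm) above the reactant at its lowest located minimum at ωB97M-V/def2-TZVP//B3LYP-D3(BJ)/def2-SVP in the gas phase. A change of standard state gives a 20.2 kcal/mol barrier in free energy (harmonic, 1 M) above the reactant at its lowest located minimum at ωB97M-V/def2-TZVP//B3LYP-D3(BJ)/def2-SVP in the gas phase and a 20.2 kcal/mol barrier in free energy (low modes after Grimme, 1 M) above the reactant at its lowest located minimum at ωB97M-V/def2-TZVP//B3LYP-D3(BJ)/def2-SVP in the gas phase.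

From where do we count? Our reactant is one molecule, so the zero lies on that molecule: its lowest minimum, or the minimum at the reactant end of the path. The count from the second of these comes to a 22.3 kcal/mol barrier in electronic energy above the minimum at the reactant end of the path at ωB97M-V/def2-TZVP//B3LYP-D3(BJ)/def2-SVP in the gas phase.

Now we follow the step to where it leads. The path ends with a reaction energy in electronic energy between the minima at the two ends of the path at ωB97M-V/def2-TZVP//B3LYP-D3(BJ)/def2-SVP in the gas phase that comes to -44.7 kcal/mol. We also write down a reaction energy in electronic energy between the minima at the two ends of the path at B3LYP-D3(BJ)/def2-SVP in the gas phase that comes to -50.3 kcal/mol. The board then gets a reaction energy in electronic energy between the separate, relaxed molecules of the two sides at ωB97M-V/def2-TZVP//B3LYP-D3(BJ)/def2-SVP in the gas phase that comes to -41.1 kcal/mol. The blind forecast of -55.0 kcal/mol for the reaction energy in electronic energy between the separate, relaxed molecules of the two sides at ωB97M-V/def2-TZVP//B3LYP-D3(BJ)/def2-SVP in the gas phase lies 13.9 kcal/mol under the calculated value.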